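You asked: what changes in this ring-forming step when the methyl group on the alkene gives way to a trifluoromethyl group?

How far into the transition state does one group on one alkene carbon reach? Start from the drawing of the trifluoromethyl member: `C/[N+:6]([CH2-:2])=[CH:5]/c1ccc(F)cc1.FC(F)(F)[CH:7]=[CH2:9]>>C[N:6]1[CH2:2][CH2:9][C@H:7](C(F)(F)F)[C@H:5]1c1ccc(F)cc1`. The methyl member has the same dipole, `C/[N+:6]([CH2-:2])=[CH:5]/c1ccc(F)cc1`, and meets the alkene `C[CH:7]=[CH2:9]` in place of `FC(F)(F)[CH:7]=[CH2:9]`. Nothing else differs between the two reactions.

Read the structures atom by atom. In the dipole, N6 is the middle atom, with C2 and C5 at its two ends, and C5 carries the fluorinated benzene ring. In the alkene, C9 is the bare methylene end and C7 carries the group we are changing. Two bonds form, C5-C7 and C2-C9, and they close a ring of five atoms with N6 in it. The varied group sits directly on C7, an atom that gains a bond, and one atom away from C9, which gains a bond as well.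

That leaves some questions open. What happens to the barrier? How far has each new bond come at the transition state? Where does the charge sit on the reacting carbons? And where does each step end?

Take the barrier, with a word on the energies to begin: unless something else is named, barriers are counted from the separated molecules and given in electronic energy, in the gas phase, at ωB97M-V/def2-TZVP//B3LYP-D3(BJ)/def2-SVP. With that settled, going from the methyl member to the trifluoromethyl member lowers the barrier in electronic energy above the separated molecules at ωB97M-V/def2-TZVP//B3LYP-D3(BJ)/def2-SVP in the gas phase by 7.9 kcal/mol, from 3.1 kcal/mol to -4.8 kcal/mol.

Now look inside each transition state, with a word on the terms: bond orders are Wiberg bond orders in the IAO basis and charges are IAO charges, at B3LYP-D3(BJ)/def2-SVP. The changed group stands on C7. The bond to ask about next is C5-C7, the one that joins that carbon to the dipole. How much of its change has it made in each member? The share of its change in bond order that C5-C7 has made at the transition state of the methyl member, 24%, is larger than that at the transition state of the trifluoromethyl member, 15%. Then the other new bond, at the methylene end of the alkene: how far has C2-C9 come? The share of its change in bond order that C2-C9 has made at the transition state of the trifluoromethyl member, 22%, is smaller than that at the transition state of the methyl member, 29%. As for the place of the saddle point on the path, the transition state is early in both members.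

Next come the charges, one atom at a time across the two members. Start on the carbon that bears the group: the charge on C7 at the transition state of the methyl member, -0.15 e, is more positive than that at the transition state of the trifluoromethyl member, -0.24 e. Its neighbour at the methylene end is next: the charge on C9 at the transition state of the methyl member, -0.32 e, is more negative than that at the transition state of the trifluoromethyl member, -0.28 e. And on the dipole carbon that meets C7, the charge on C5 at the transition state of the methyl member, -0.13 e, and that at the transition state of the trifluoromethyl member, -0.12 e, are about the same.

Where does each step end, once the products `CN1CC[C@H](C(F)(F)F)[C@H]1c1ccc(F)cc1` and `C[C@@H]1CCN(C)[C@H]1c1ccc(F)cc1` stand complete? The reaction energy in electronic energy between the separate, relaxed molecules of the two sides at ωB97M-V/def2-TZVP//B3LYP-D3(BJ)/def2-SVP in the gas phase for the methyl member, -72.9 kcal/mol, is higher than that for the trifluoromethyl member, -77.0 kcal/mol.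

One closing look at the two barriers: the barrier in electronic energy above the separated molecules at B3LYP-D3(BJ)/def2-SVP in the gas phase for the trifluoromethyl member, -8.6 kcal/mol, is lower than that for the methyl member, 0.7 kcal/mol.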